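`O=[S@:4]1[CH2:7][CH:6]=[CH:5][C@@H:8](c2ccc(Br)cc2)[O:1]1`

C7-S4 and C8-O1 are the two bonds that have to break, and the labels for them stand in `O=[S@:4]1[CH2:7][CH:6]=[CH:5][C@@H:8](c2ccc(Br)cc2)[O:1]1>>O=[S:4]=[O:1].Brc1ccc(/[CH:8]=[CH:5]/[CH:6]=[CH2:7])cc1`. The step drawn here, read from left to right, is a retro-hetero-Diels-Alder loss of sulfur dioxide from a sultine to a diene.

Start with the reactant, a six-membered ring that reads S4, O1, C8, C5, C6, C7 and back to S4. S4 is bonded to O1 and C7 and also carries an unlabelled oxygen, drawn with a double bond. Both S4 and C8 are drawn as stereocentres. C8 bears one hydrogen and a phenyl ring with bromine para to the point of attachment, and it is bonded to O1 and C5 within the ring. C5 and C6 each bear one hydrogen and share the one carbon-carbon double bond of the six-membered ring. C7 is a methylene group lying between C6 and S4.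

Now the changes. C7-S4 breaks, which separates the methylene carbon from sulfur. C8-O1 breaks, which separates the aryl-bearing carbon from the ring oxygen. That cuts the ring in two places and releases the S4 and O1 unit as sulfur dioxide, where O1-S4 rises to a double bond and S4 bears two doubly bonded oxygens. In the carbon chain, C7-C6 rises to a double bond, C5-C8 rises to a double bond, and C6-C5 drops to a single bond. The new diene has a terminal methylene at C7 and the aryl group on C8, with the C5-C8 double bond drawn trans. Neither stereocentre remains. At the saddle point the reacting atoms form a ring of six atoms, and the shape is endo.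

On geometries from B3LYP-D3(BJ)/def2-SVP throughout: electronic energies in the gas phase, with barriers from the reactant at its lowest located minimum. The barrier of this step: 16.4 kcal/mol at B3LYP-D3(BJ)/def2-SVP; 19.8 kcal/mol at ωB97M-V/def2-TZVP; the move, +3.4 kcal/mol. That move has a median of +5.3 kcal/mol in its class (82 steps computed alike) and runs from +3.5 kcal/mol to +8.0 kcal/mol in eight of ten: this step lies under the lower end of that span. What to allow for on a next step of this class computed alike: 2.7 kcal/mol around the barrier at B3LYP-D3(BJ)/def2-SVP with the class's median added, as in eight of ten or more of these steps. For this step the sum is 21.7 kcal/mol and the barrier at ωB97M-V/def2-TZVP 19.8 kcal/mol: 1.9 kcal/mol apart, within the allowance; the allowance is the longer of the span's two sides, so a step beyond the span's nearer end can still lie within the allowance; taken as it is, the barrier at B3LYP-D3(BJ)/def2-SVP misses that at ωB97M-V/def2-TZVP by 3.4 kcal/mol; this step is one of the 82 steps counted.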